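Read from the drawn reactant `C=[C:3]=[C:8]([C-:4]=[NH2+:9])[CH:1]=C`, the carbon C8 carries three groups: the cumulated chain that begins at C3 and ends in a methylene, the vinyl group attached through C1, and the carbon C4. C4 is drawn with a negative formal charge and a double bond to N9, an amino nitrogen drawn with a positive formal charge. In the product `C=[C:3]([C:8]#[C:4][NH2:9])[CH:1]=C` the vinyl group stands on C3, and neither C4 nor N9 carries a formal charge.

The bookkeeping follows from the two drawings. C3-C1 forms and C1-C8 breaks, so the vinyl group moves from one carbon to its neighbour. C3-C8 drops to a single bond. N9-C4 drops to a single bond as well, while C8-C4, drawn single in the reactant, is drawn triple in the product. At the saddle point three of the five labelled atoms make up a ring, and a bond that changes lies outside that ring. The whole step is `C=[C:3]=[C:8]([C-:4]=[NH2+:9])[CH:1]=C>>C=[C:3]([C:8]#[C:4][NH2:9])[CH:1]=C`.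

The saddle point and the minima on both sides were optimised at B3LYP-D3(BJ)/def2-SVP; each of the other levels enters as a single point on those geometries. How high is the climb at the geometry's own level? What does each change of level do to it, and by how much?

On the convention, barriers are counted from the minimum at the reactant end of the path; unless something else is named they are given in electronic energy, in the gas phase, at B3LYP-D3(BJ)/def2-SVP. For the vinyl shift the optimisation level yields a 33.6 kcal/mol barrier in electronic energy above the minimum at the reactant end of the path at B3LYP-D3(BJ)/def2-SVP in the gas phase.

The shifts are taken in turn, starting with the level that keeps the same basis set. In electronic energy in the gas phase, the change from B3LYP-D3(BJ)/def2-SVP to B3LYP/def2-SVP//B3LYP-D3(BJ)/def2-SVP moves the barrier, counted from the minimum at the reactant end of the path, by 0.2 kcal/mol, which counts as about the same. The next level has another name in both of its parts. In electronic energy in the gas phase, the change from B3LYP-D3(BJ)/def2-SVP to M06-2X/def2-TZVP//B3LYP-D3(BJ)/def2-SVP raises the barrier, counted from the minimum at the reactant end of the path, by 2.2 kcal/mol. The third change keeps that second basis set. In electronic energy in the gas phase, the change from B3LYP-D3(BJ)/def2-SVP to ωB97M-V/def2-TZVP//B3LYP-D3(BJ)/def2-SVP raises the barrier, counted from the minimum at the reactant end of the path, by 5.4 kcal/mol.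

What these shifts describe is one saddle point of one rearrangement, and nothing here ranks the levels. Set side by side in the same order, the barrier in electronic energy above the minimum at the reactant end of the path in the gas phase, always with the saddle point and the minima on both sides as optimised at B3LYP-D3(BJ)/def2-SVP, comes to 33.6 kcal/mol at B3LYP-D3(BJ)/def2-SVP, 33.8 kcal/mol at B3LYP/def2-SVP, 35.8 kcal/mol at M06-2X/def2-TZVP and 39.0 kcal/mol at ωB97M-V/def2-TZVP.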